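The forecaster could see the drawn structures, the bonds that change, the level, the medium and the question put to it; it could see no number of the calculation. The reaction in front of it was this: `COC(=O)C[N+:1](=[CH2:7])[O-:4].CC(=O)O[CH:8]=[CH2:2]>>COC(=O)C[N:1]1[CH2:7][C@@H:8](OC(C)=O)[CH2:2][O:4]1`. As drawn, from left to right, this step is a 1,3-dipolar cycloaddition of a nitrone to an alkene. Partner A is `[CH2:7]=[N+:1]([O-:4])CC(=O)OC`, which bears N1, O4 and C7, and partner B is `[CH2:2]=[CH:8]OC(C)=O`, which bears C2 and C8.

Take the drawing atom by atom. In partner A, N1 carries a formal plus charge, a methylene group that bears the methyl ester, a double bond to the bare methylene C7, and a single bond to O4, which carries the formal minus charge. In partner B, C8 bears the acetoxy group and is double-bonded to C2, a bare methylene end. Two bonds form, C7-C8 and O4-C2. They close a five-membered ring that runs N1, C7, C8, C2, O4, with the acetoxy group on C8 and the ester arm on N1. C7-N1 drops to a single bond, and C8-C2 drops to a single bond. The formal charges on N1 and O4 are gone in the product. The ring oxygen ends up on the unsubstituted carbon, and the carbon with the acetoxy group ends up bonded to C7.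

The forecaster reasoned that the oxygen of the acetoxy group on C8 would feed electron density toward C2 and would support positive character at C8. It expected O4-C2 to be the shorter of the two new bonds at the transition state, with C7-C8 the longer one. Both distances were expected to lie in the ordinary range for partial bonds. The forecaster mistook the nitrone carbon for the nucleophilic end, which in a nitrone is the oxygen, and argued that this orientation would pit that carbon against the less electron-rich alkene carbon. It expected poorer orbital matching than in the opposite orientation, and that should push the barrier up. The forecaster reasoned that counting from a weakly bound complex would add further to the barrier. It pictured the transition state roughly midway along the path.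

Now to the calculation. The path runs in one stage. The optimised structure at the saddle point has a C7-C8 distance of 2.16 Å at the transition state. The forecast of 2.32 Å for C7-C8 is 0.16 Å longer than the calculated value. On the oxygen side stands an O4-C2 distance of 2.09 Å, and the forecast of 2.10 Å for O4-C2 is 0.01 Å longer than the calculated value and counts as a hit. In the finished ring these bonds come to a C7-C8 distance of 1.54 Å at the product end of the path and an O4-C2 distance of 1.44 Å.

How far have the bonds come at the saddle point? By bond order is meant the Wiberg bond order in the IAO basis, by charge the IAO charge, at B3LYP-D3(BJ)/def2-SVP. The two new bonds appear as C7-C8 with a bond order of 0.40 at the transition state and O4-C2 with a bond order of 0.38. Of the bonds already present in the partners, the structure has C7-N1 with a bond order of 1.35, C8-C2 with a bond order of 1.49 and N1-O4 with a bond order of 1.22. C7-C8 has covered 41% of the way to its product bond order, and O4-C2 has covered 39% of the way to its product bond order. On average the two forming bonds stand at 40% of their change in bond order. The blind forecast that the transition state would be central holds: the saddle point is central. As for charge passing between the partners, the structure carries a net charge of 0.00 e on partner A at the transition state and a net charge of 0.00 e on partner B at the transition state.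

Now the energy of the step. Here the level is ωB97M-V/def2-TZVP//B3LYP-D3(BJ)/def2-SVP in the gas phase, energies are told in electronic energy and a barrier is measured from the complex of the two partners, save where something else is named. The path computed for this step runs through the exo saddle point. Between the frontier orbitals of the two molecules, the gap from the HOMO of partner B to the LUMO of partner A at B3LYP-D3(BJ)/def2-SVP, 6.1 eV, is larger than the gap from the HOMO of partner A to the LUMO of partner B at B3LYP-D3(BJ)/def2-SVP, 5.8 eV. What does it cost to bring each partner into its shape at the saddle point? The electronic distortion energy of partner A at B3LYP-D3(BJ)/def2-SVP in the gas phase, 18.0 kcal/mol, is larger than that of partner B, 10.3 kcal/mol. The 18.0 kcal/mol of electronic energy to distort partner A, the 10.3 kcal/mol of electronic energy to distort partner B and the electronic interaction energy of -21.9 kcal/mol between them add up to the barrier of 6.4 kcal/mol in electronic energy above the separated molecules at B3LYP-D3(BJ)/def2-SVP in the gas phase. Over the whole step the calculation has a reaction energy that comes to -30.2 kcal/mol between the minima at the two ends of the path, in electronic energy at ωB97M-V/def2-TZVP//B3LYP-D3(BJ)/def2-SVP in the gas phase. For the climb itself, the computed answer is a barrier of 17.8 kcal/mol above the complex of the two partners, in electronic energy at ωB97M-V/def2-TZVP//B3LYP-D3(BJ)/def2-SVP in the gas phase. The blind forecast of 17.5 kcal/mol for the barrier in electronic energy above the complex of the two partners at ωB97M-V/def2-TZVP//B3LYP-D3(BJ)/def2-SVP in the gas phase lies 0.3 kcal/mol under the calculated value and counts as a hit.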